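The ring of atoms in which the bonds change comes straight out of the reaction as drawn, `COC(=O)[C:8](C)=[N+:5]=[N-:7].CC(=O)OC[C:4]#[C:9]C>>COC(=O)[C@:8]1(C)[N:5]=[N:7][C:9](C)=[C:4]1COC(C)=O`. At the saddle point it is a ring of five atoms: C8, N5 and N7 from the diazo compound `COC(=O)C(C)=[N+]=[N-]`, and C4 and C9 from the alkyne `CC#CCOC(C)=O`. The step drawn here, read from left to right, is a 1,3-dipolar cycloaddition of a diazo compound to an alkyne.

C8 carries a methyl group and the ester group, and N7 is the end nitrogen of the diazo unit. On the alkyne, C9 carries a methyl group and C4 carries the methylene that leads to the acetate. Two bonds form: C8-C4 and N7-C9. C8-N5 drops to a single bond. C4-C9 stands as a triple bond on the left of the arrow and as a double bond on the right. The product is a five-membered ring, with C8 holding both its methyl group and its ester group. At the saddle point the carbonyl group on C8 is s-trans, its oxygen on the side of its bond to C8 away from the double bond C8-N5.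

What I want from a calculation like this is the height of the barrier, and that number comes with a level attached. The saddle point and the minima on both sides were optimised at B3LYP-D3(BJ)/def2-SVP; every other level here is a single point on those structures. Here the level is B3LYP-D3(BJ)/def2-SVP in the gas phase, energies are told in electronic energy and a barrier is measured from the separated molecules, save where something else is named. Two other levels are on hand, PBE0-D3(BJ)/def2-SVP and ωB97X-D/def2-SVP. What does each of them do to the barrier? How high is the barrier at each level? And what is the reaction energy at each?

Start with the shifts. With B3LYP-D3(BJ)/def2-SVP as the reference, PBE0-D3(BJ)/def2-SVP//B3LYP-D3(BJ)/def2-SVP moves the barrier, counted from the separated molecules, by no more than 0.2 kcal/mol, in electronic energy in the gas phase: the two values count as about the same. Then the second of the two. With B3LYP-D3(BJ)/def2-SVP as the reference, ωB97X-D/def2-SVP//B3LYP-D3(BJ)/def2-SVP gives a barrier, counted from the separated molecules, that is 4.1 kcal/mol higher, in electronic energy in the gas phase.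

Now the barriers themselves, level by level. With the saddle point and the minima on both sides kept as optimised at B3LYP-D3(BJ)/def2-SVP, the barrier in electronic energy above the separated molecules in the gas phase comes to 10.8 kcal/mol at B3LYP-D3(BJ)/def2-SVP, 11.0 kcal/mol at PBE0-D3(BJ)/def2-SVP and 14.9 kcal/mol at ωB97X-D/def2-SVP.

Last comes the energy of the whole step, from the two starting molecules to the ring product. The calculation assigns the step a -51.1 kcal/mol reaction energy between the separate, relaxed molecules of the two sides, in electronic energy at B3LYP-D3(BJ)/def2-SVP in the gas phase. Next comes a -58.6 kcal/mol reaction energy between the separate, relaxed molecules of the two sides, in electronic energy at PBE0-D3(BJ)/def2-SVP//B3LYP-D3(BJ)/def2-SVP in the gas phase. The remaining value is a -57.0 kcal/mol reaction energy between the separate, relaxed molecules of the two sides, in electronic energy at ωB97X-D/def2-SVP//B3LYP-D3(BJ)/def2-SVP in the gas phase.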